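In the step `[C@@H]1(Sc2nc3c(s2)cccc3)O[C@@H](CO)[C@@H]([C@H]1[OH:6])O.c1[n+:4]([C:5](C)=O)ccc(N(C)C)c1.C(C(C)C)([O-:7])=O>>c1cccc2nc(sc12)S[C@@H]1O[C@H]([C@H](O)[C@H]1[O:6][C:5](=O)C)CO.CC(C(=O)[OH:7])C.c1c(cc[n:4]c1)N(C)C` the bonds to be made are O6-C5 and H6-O7, and the bonds to be broken are C5-N4 and O6-H6. In kind, the step is an acyl transfer from an acyl pyridinium ion to an alcohol, with a carboxylate taking the proton.

The acetyl dimethylaminopyridinium `c1c(cc[n+:4]([C:5](C)=O)c1)N(C)C` has a six-membered ring. N4 is the ring nitrogen: it bears the formal positive charge and the acetyl group, and the dimethylamino group stands on the ring carbon across from it. C5 is the carbonyl carbon of that acetyl group, with a methyl group and the carbonyl oxygen as its other neighbours. The substrate `[OH:6][C@H]1[C@H](Sc2sc3ccccc3n2)O[C@H]([C@@H]1O)CO` has a five-membered ring holding one ring oxygen, and it carries three hydroxyl groups. O6 is the hydroxyl oxygen on the ring carbon next to the carbon that bears sulfur, and H6 is its hydrogen. The isobutyrate `C(C(C)C)(=O)[O-:7]` brings O7, a carboxylate oxygen with the formal negative charge. In the products the acetyl group sits on O6, the former H6 sits on O7, and N4 is a neutral ring nitrogen.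

Two questions open from these structures. How far has each bond at C5 changed at the transition state? Where does H6 stand between O6 and O7? Lengths and bond orders answer both, and GFN2-xTB yielded the bond orders, of Wiberg's kind.

For C5, the calculation supplies the reference lengths C5-N4 at 1.46 Å in the path's first minimum and O6-C5 at 1.35 Å at the path's end. The computed counterparts are C5-N4 at 1.51 Å in the transition state and O6-C5 at 2.03 Å at the saddle point. At C5 the bonding comes to a bond order of 0.86 for C5-N4 and a bond order of 0.28 for O6-C5.

For H6, the optimised structures supply O6-H6 at 1.01 Å in the path's first minimum and H6-O7 at 0.98 Å in the path's last minimum. Their computed counterparts are O6-H6 at 1.24 Å in the transition state and H6-O7 at 1.17 Å in the transition structure. At H6 the bonding comes to a bond order of 0.37 for O6-H6 and a bond order of 0.47 for H6-O7.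

What remains are the energies of the step. Behind both energies and geometries stands OrbMol v2, which is a neural network potential. The potential imitates ωB97M-V/def2-TZVPD. Every electronic energy carries a correction from a small network taught on similar steps at the potential's target DFT level. Barriers count from the reactant-side minimum, in gas-phase electronic energy; in that minimum the molecules lie together as one complex. How large is the barrier? The computation gives an activation barrier of 5.4 kcal/mol. And where does the step finish? The step as drawn has, in the computed energies, a -18.5 kcal/mol reaction energy, from one end of the path to the other, with the products together as one complex. A single conformer and arrangement of the partners was followed, and a lower one may exist. Zero-point energy is left out of the electronic energies, while a hydrogen moves in this step. The drawing leaves out a hydrogen bond from a hydroxyl hydrogen that stays on its atom to a carbonyl oxygen, present at the saddle point and at the end. At the end of this path the pyridine has left the carbon; a shallow tetrahedral adduct on the way is not ruled out at the reference level.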